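`C[Se@@:9](=[O:1])[C:5]1([CH3:3])CCC1`

Look at the selenium atom Se9 in `C[Se@@:9](=[O:1])[C:5]1([CH3:3])CCC1`. It carries a methyl group, a doubly bonded oxygen O1 and the ring carbon C5. C5 also carries the methyl carbon C3, and H3 is one of the hydrogens on C3. The ring in this molecule has four carbon atoms. Now read the whole step as drawn: `C[Se@@:9](=[O:1])[C:5]1([CH3:3])CCC1>>C[Se:9][OH:1].C1C[C:5](=[CH2:3])C1`. As drawn, from left to right, this step is a selenoxide syn elimination.

What changes? The H3-O1 bond forms. The H3-C3 bond breaks. The C5-Se9 bond breaks as well. C3-C5 rises to a double bond, and Se9-O1 drops to a single bond. How high is the barrier to all this? And when you quote it, which number do you quote?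

Let us fix the terms. From here on, the level is ωB97M-V/def2-TZVP//B3LYP-D3(BJ)/def2-SVP in the gas phase, the energies are given in electronic energy and a barrier is counted from the reactant at its lowest located minimum, unless something else is named. The calculation gives the step a 28.7 kcal/mol barrier above the reactant at its lowest located minimum, in electronic energy at ωB97M-V/def2-TZVP//B3LYP-D3(BJ)/def2-SVP in the gas phase.

What happens when you change the kind of energy? With zero-point energy, you have a 25.0 kcal/mol barrier above the reactant at its lowest located minimum, in electronic energy with zero-point energy at ωB97M-V/def2-TZVP//B3LYP-D3(BJ)/def2-SVP in the gas phase. Enthalpy brings a 24.8 kcal/mol barrier above the reactant at its lowest located minimum, in enthalpy at ωB97M-V/def2-TZVP//B3LYP-D3(BJ)/def2-SVP in the gas phase.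

The free energy of activation is the free energy of the saddle point minus that of the reactant. In the harmonic treatment, the step has a 25.1 kcal/mol barrier above the reactant at its lowest located minimum, in free energy (harmonic, 1 atm) at ωB97M-V/def2-TZVP//B3LYP-D3(BJ)/def2-SVP in the gas phase. Change the standard state and you find a 25.1 kcal/mol barrier above the reactant at its lowest located minimum, in free energy (harmonic, 1 M) at ωB97M-V/def2-TZVP//B3LYP-D3(BJ)/def2-SVP in the gas phase. Give the low modes their own treatment, and you reach a 25.2 kcal/mol barrier above the reactant at its lowest located minimum, in free energy (low modes after Grimme, 1 atm) at ωB97M-V/def2-TZVP//B3LYP-D3(BJ)/def2-SVP in the gas phase. Repeat that with the other standard state and you arrive at a 25.2 kcal/mol barrier above the reactant at its lowest located minimum, in free energy (low modes after Grimme, 1 M) at ωB97M-V/def2-TZVP//B3LYP-D3(BJ)/def2-SVP in the gas phase.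

Now hold the structures fixed and change the level. Keeping the structures of the saddle point and of the minima on both sides as B3LYP-D3(BJ)/def2-SVP gave them, the barrier in electronic energy above the reactant at its lowest located minimum in the gas phase is 21.0 kcal/mol at B3LYP-D3(BJ)/def2-SVP, 23.3 kcal/mol at B3LYP-D3(BJ)/def2-TZVP, 28.2 kcal/mol at M06-2X/def2-TZVP, 22.8 kcal/mol at PBE0-D3(BJ)/def2-SVP and 28.7 kcal/mol at ωB97M-V/def2-TZVP. Set against the geometry's own level, going from B3LYP-D3(BJ)/def2-SVP to B3LYP-D3(BJ)/def2-TZVP//B3LYP-D3(BJ)/def2-SVP, in electronic energy in the gas phase, raises the barrier, counted from the reactant at its lowest located minimum, by 2.3 kcal/mol. In the same comparison, going from B3LYP-D3(BJ)/def2-SVP to PBE0-D3(BJ)/def2-SVP//B3LYP-D3(BJ)/def2-SVP, in electronic energy in the gas phase, raises the barrier, counted from the reactant at its lowest located minimum, by 1.8 kcal/mol. For the remaining functional, going from B3LYP-D3(BJ)/def2-SVP to M06-2X/def2-TZVP//B3LYP-D3(BJ)/def2-SVP, in electronic energy in the gas phase, raises the barrier, counted from the reactant at its lowest located minimum, by 7.2 kcal/mol.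

And what does a surrounding continuum do? The barrier, counted from the reactant at its lowest located minimum, rises by 2.4 kcal/mol on the way from the gas phase into a conductor-like polarizable continuum model of acetonitrile, at B3LYP-D3(BJ)/def2-SVP, in electronic energy. With the second model of that solvent, the barrier, counted from the reactant at its lowest located minimum, rises by 1.9 kcal/mol on the way from the gas phase into the SMD (solvation model based on density) continuum model of acetonitrile, at B3LYP-D3(BJ)/def2-SVP, in electronic energy. Take a second solvent, and the barrier, counted from the reactant at its lowest located minimum, rises by 1.3 kcal/mol on the way from the gas phase into a conductor-like polarizable continuum model of toluene, at B3LYP-D3(BJ)/def2-SVP, in electronic energy. Its second model completes the picture: the barrier, counted from the reactant at its lowest located minimum, moves by 0.7 kcal/mol on the way from the gas phase into the SMD (solvation model based on density) continuum model of toluene, at B3LYP-D3(BJ)/def2-SVP, in electronic energy: the two values count as about the same.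

Where does the step lead? The step shows a reaction energy that comes to -4.6 kcal/mol between the minima at the two ends of the path, in electronic energy at B3LYP-D3(BJ)/def2-SVP in the gas phase. It also shows a reaction energy that comes to -1.2 kcal/mol between the minima at the two ends of the path, in electronic energy at ωB97M-V/def2-TZVP//B3LYP-D3(BJ)/def2-SVP in the gas phase.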